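Look at the drawing, friends, and our first thought goes to the ring: `c1cc(-c2[nH]nnn2)c(cc1)-c1ccc(Cn2c(CO)[c:1](nc2[C@@H](CCC)O)[Cl:6])cc1.C[NH:3]C>>c1c(-c2[nH]nnn2)c(ccc1)-c1ccc(cc1)Cn1c([C@H](O)CCC)n[c:1]([NH+:3](C)C)c1CO.[Cl-:6]`. The drawing shows an attack of a neutral amine on a heteroaryl carbon that bears chlorine. We read the rest off the board. The ring has five atoms, two of them nitrogen. C1 bears the chlorine and N3 is the nitrogen of the dimethylamine. C1-N3 forms and C1-Cl6 breaks.

The forecaster thought the imidazole ring poorly suited to this attack. It reasoned that the pyrrole-like nitrogen would feed its lone pair into the ring. It argued that no nitro, cyano or carbonyl group would be there to hold a negative charge. Real help should come only from the neighbouring pyridine-like nitrogen. The chlorine should add a mild inductive pull. The forecaster reasoned that nothing in the gas phase would ease the separation of charge. It thought the neighbouring hydroxymethyl group might offer some internal relief to the departing chlorine. The forecaster concluded that this relief would not rescue the step. The forecaster pictured a late transition state for an uphill step that separates charge. It expected C1-Cl6 to be strongly stretched, with the departure of chloride needed to carry the charge. It expected C1-N3 to be largely made, though longer than a normal single bond.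

Now we turn to the calculation. The coordinates and energies were taken from OrbMol v2, which is a neural network potential. Across the top of the board goes the setting: gas-phase electronic energy, with barriers counted from the two partners' complex.

How high is the climb? The saddle point stands at a barrier of 39.7 kcal/mol. The blind forecast of 48.0 kcal/mol for the barrier proved 8.3 kcal/mol too high. One arrangement and conformer of the partners was followed, and a lower one is not ruled out.

Before we look at the two bonds, a note for the board: GFN2-xTB yielded both the charges and the Wiberg bond orders. What happens to the charge between the two partners? The dimethylamine has given up electron density at the transition state, and the substrate has taken up electron density at the transition state.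

For the bond that forms, we write down a C1-N3 distance of 1.46 Å at the product end as our reference. Beside it stands a C1-N3 bond order of 0.46 at the transition state, with C1-N3 of length 1.81 Å at the saddle point. The forecast of 1.62 Å for C1-N3 was 0.19 Å too short.

For the bond that breaks, our reference is a C1-Cl6 distance of 1.72 Å at the path's start. The saddle point shows a C1-Cl6 bond order of 0.78 in the transition state and a C1-Cl6 distance of 1.90 Å at the transition state. The forecast of 2.40 Å for C1-Cl6 ended up 0.50 Å too long. The potential approximates ωB97M-V with def2-TZVPD. A fit to DFT on steps of this kind lowered the energy of the saddle point by three tenths of a kcal/mol.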